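`CC[C:3]1=[CH:9][S:7][C:6](C)(C)[CH:4]=[CH:1]1>>CC/[C:3]([CH:9]=[S:7])=[CH:1]/[CH:4]=[C:6](C)C`

`C[C:6]1(C)[CH:4]=[CH:1][C:3](c2c(F)c(F)c(F)c(F)c2F)=[CH:9][S:7]1>>C[C:6](C)=[CH:4]/[CH:1]=[C:3](/c1c(F)c(F)c(F)c(F)c1F)[CH:9]=[S:7]`

Taken from left to right as drawn, the one reaction is a six-electron ring opening of a 2H-thiopyran, in which the bond from sulfur to the saturated ring carbon breaks, to an open-chain thiocarbonyl compound with a cis middle double bond and so is the other.

The ethyl member and the pentafluorophenyl member start from the same skeleton: a six-membered ring of C3, C9, S7, C6, C4 and C1, with sulfur as its one heteroatom, two methyl groups on C6, and C3-C9 and C4-C1 drawn as double bonds. On the right-hand side of each reaction stands an open chain of those six atoms, with S7 at one end and C6 at the other. Reading across the arrow, S7-C6 breaks and the ring is gone. S7-C9 rises to a double bond, which gives the thiocarbonyl end of the chain. C1-C3 rises to a double bond, and so does C6-C4. C3-C9 drops to a single bond, and C4-C1 drops to a single bond.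

The one thing changed from member to member is the group on C3: an ethyl group in the ethyl member, a pentafluorophenyl group in the pentafluorophenyl member. On the left-hand side this group sits directly on an atom whose bonds change, the ring carbon C3, double-bonded to C9 and single-bonded to C1. On the right-hand side it sits on the same atom, now double-bonded to C1 and single-bonded to the thiocarbonyl carbon C9. The broken bond S7-C6 lies further off: S7 is two bonds from C3, through C9, and C6 is three bonds from C3, through C1 and C4.

One definition serves both members: right-hand side less left-hand side, taken between the reactant and the product, each at its lowest located minimum; reactants and products keep their gas-phase structures, and the solvent model is applied to these in a single-point calculation; what is compared throughout is the electronic reaction energy at B3LYP-D3(BJ)/def2-SVP; lower means further towards the negative; at 1.0 kcal/mol or less apart, two reaction energies are too close to call.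

In the gas phase the reaction energy of the ethyl member is 10.5 kcal/mol and that of the pentafluorophenyl member 12.4 kcal/mol: the ethyl member is lower in reaction energy by 1.9 kcal/mol.

The ethyl member's reaction energy in a conductor-like polarizable continuum model of acetonitrile amounts to 8.4 kcal/mol, the pentafluorophenyl member's to 9.7 kcal/mol: the ethyl member is lower in reaction energy by 1.3 kcal/mol.

The difference, the pentafluorophenyl member's reaction energy less the ethyl member's, is what a formal exchange would cost or give: the pentafluorophenyl member's reaction forwards together with the ethyl member's backwards.

From the gas phase to the conductor-like model of acetonitrile, -2.1 kcal/mol is the shift of the ethyl member's reaction energy and -2.7 kcal/mol that of the pentafluorophenyl member's; the difference reads +1.9 kcal/mol in the gas phase and +1.3 kcal/mol in the conductor-like model of acetonitrile and so changes by 0.6 kcal/mol.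

For 222 pairs from 205 reactions of the class, one reaction energy shifts by 1.5 kcal/mol and a pair's difference by 0.6 kcal/mol (median sizes); in eight pairs out of ten the difference changes by 1.3 kcal/mol at most; for the 181 pairs that can be ranked in the gas phase, the ranking in the conductor-like model of acetonitrile is the same in 173, reversed in none and too close to call in 8; this pair was itself counted.

In the case of one more pair from this class, the difference in the gas phase is kept as the estimate in the conductor-like model of acetonitrile, with 1.3 kcal/mol either way covering eight cases out of ten; in 173 of the 181 ranked pairs the lower member stays the same; the 0.6 kcal/mol of a difference compares with 1.5 kcal/mol for a reaction energy on its own: at least double; whether the continuum model is right in itself, these counts do not say.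

Held against that rule, this pair's difference changes by 0.6 kcal/mol, within the rule's 1.3 kcal/mol; in the gas phase as in the conductor-like model of acetonitrile, the lower reaction energy belongs to the ethyl member.

How often such an estimate holds was counted on some computed cases of the class; for further cases it may hold less often.

With the geometries unchanged, a better level, ωB97M-V/def2-TZVP, gives gas-phase reaction energies of +17.5 kcal/mol for the ethyl member and +18.0 kcal/mol for the pentafluorophenyl member. By those values the two reaction energies are too close to rank. In acetonitrile, by the same solvent shifts as above, they become +15.4 kcal/mol for the ethyl member and +15.3 kcal/mol for the pentafluorophenyl member, so there the two reaction energies are too close to rank.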